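Two ketenes meet the same aldehyde, `[O:1]=[CH:3]c1ccccc1Cl`, and the ring of that aldehyde carries a chlorine on the carbon next to the one that bears C3. The ketenes are `C[CH:5]=[C:7]=O`, the methyl member, and `O=[C:7]=[CH:5]F`, the fluoro member. In each, the end carbon C5 holds one hydrogen and the group that varies, a methyl group or a fluorine atom. The central carbon C7 holds the ketene oxygen. The aldehyde brings C3, with its hydrogen and ring, and the oxygen O1. The aldehyde partner stays untouched from one member to the other, ring and chlorine included.

Two new bonds form, C5-C3 and C7-O1, while C5-C7 and C3-O1 each drop to a single bond. Each product as drawn, `C[C@@H:5]1[C:7](=O)[O:1][C@@H:3]1c1ccccc1Cl` for the methyl member and `O=[C:7]1[O:1][C@@H:3](c2ccccc2Cl)[C@H:5]1F` for the fluoro member, is a four-membered lactone. The group that varies sits right on an atom that gains a bond, and one atom away from C7, which gains the other.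

The forecaster pictured the approach of O1 to C7 as the main event of the step. It reasoned that fluorine on C5 should pull electron density away from the ketene and make C7 more eager to accept the oxygen lone pair. The forecaster expected a methyl group to push density into the ketene and raise the energy of the accepting orbital. The forecaster concluded that the fluoro member would have the lower barrier; it also guessed the size of the gap.

The level is ωB97M-V/def2-TZVP//B3LYP-D3(BJ)/def2-SVP in the gas phase and the energies are given in electronic energy, unless something else is named; a barrier is counted from the separated molecules. On the order of the two barriers, the blind forecast that the fluoro member would have the lower barrier holds: the barrier in electronic energy above the separated molecules at ωB97M-V/def2-TZVP//B3LYP-D3(BJ)/def2-SVP in the gas phase for the fluoro member, 11.4 kcal/mol, is lower than that for the methyl member, 22.1 kcal/mol. The blind forecast of 3.5 kcal/mol for the gap by which the fluoro member would lie below the other, both barriers taken in electronic energy above the separated molecules at ωB97M-V/def2-TZVP//B3LYP-D3(BJ)/def2-SVP in the gas phase, came out 7.2 kcal/mol too small. Read from one member to the other, the barrier in electronic energy above the separated molecules at ωB97M-V/def2-TZVP//B3LYP-D3(BJ)/def2-SVP in the gas phase of the methyl member lies 10.7 kcal/mol above that of the fluoro member. For comparison, the barrier in electronic energy above the separated molecules at B3LYP-D3(BJ)/def2-SVP in the gas phase for the fluoro member, 6.5 kcal/mol, is lower than that for the methyl member, 17.1 kcal/mol.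

Now the transition states. Start with C5-C3, the bond that forms at the carbon carrying the changed group. C5-C3 at the transition state of the fluoro member, 2.46 Å, is longer than that bond at the transition state of the methyl member, 2.42 Å. By bond order is meant the Wiberg bond order in the IAO basis, at B3LYP-D3(BJ)/def2-SVP. C5-C3 has made 20% of its change in bond order at the transition state of the fluoro member, while C5-C3 has made 25% of its change in bond order at the transition state of the methyl member.

The other new bond is C7-O1, one atom along from the changed group. C7-O1 at the transition state of the methyl member, 1.74 Å, is shorter than that bond at the transition state of the fluoro member, 1.80 Å, and the share of its change in bond order that C7-O1 has made at the transition state of the methyl member, 45%, is larger than that at the transition state of the fluoro member, 39%. The transition state is early in both members.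

Where does the step end? The reaction energy in electronic energy between the separate, relaxed molecules of the two sides at ωB97M-V/def2-TZVP//B3LYP-D3(BJ)/def2-SVP in the gas phase for the methyl member, -34.9 kcal/mol, is higher than that for the fluoro member, -44.2 kcal/mol.

Does the C7-O1 distance at the transition state go along with the barrier here?

In this pair the lower barrier in electronic energy above the separated molecules at ωB97M-V/def2-TZVP//B3LYP-D3(BJ)/def2-SVP in the gas phase goes with the longer C7-O1 distance at the transition state.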